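`CC(C)(C)[C:7](=[CH2:4])[CH2:3][N+:5](C)(C)[O-:8]>>CC(C)(C)[C:7]([CH2:4][O:8][N:5](C)C)=[CH2:3]`

`CCOC(=O)[C:7](=[CH2:4])[CH2:3][N+:5](C)(C)[O-:8]>>CCOC(=O)[C:7]([CH2:4][O:8][N:5](C)C)=[CH2:3]`

Taken from left to right as drawn, the one reaction is a [2,3]-Meisenheimer rearrangement of an allylic amine oxide and so is the other.

Both reactions share one reacting frame, and each side of each reaction is a single molecule. On the left-hand side, C7 carries a double bond to the terminal methylene C4 and a single bond to the methylene C3. C3 is bonded to N5, which bears two methyl groups and O8, with a formal positive charge on N5 and a formal negative charge on O8. On the right-hand side, these formal charges are gone. The carbon-oxygen bond C4-O8 is new, and C3-N5 is lost. C4-C7 drops to a single bond, and C7-C3 rises to a double bond. N5, with its two methyl groups, now stands on O8, and C3 is the terminal methylene. The one group that is changed stands on C7 on both sides: the tert-butyl member has a tert-butyl group there, the ethoxycarbonyl member an ethoxycarbonyl group. C7 is itself an atom with changing bonds, those to C3 and C4, and the group is attached directly to it. C3 and C4 are the next atoms along from C7, and N5 and O8 stand further off.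

Which member has the lower, that is the more negative, reaction energy is said only for differences above 1.0 kcal/mol; structures are not part of the comparison: reactants and products are those optimised at B3LYP-D3(BJ)/def2-SVP for both levels; a reaction energy is, for both members, the difference between the reactant and the product, each at its lowest located minimum, left-hand side subtracted from right-hand side; what is compared throughout is the electronic reaction energy in the gas phase.

For the reaction energy at B3LYP-D3(BJ)/def2-SVP the calculation returns -14.8 kcal/mol for the tert-butyl member and -13.6 kcal/mol for the ethoxycarbonyl member: a difference of 1.2 kcal/mol, and the tert-butyl member lies lower.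

At ωB97M-V/def2-TZVP the tert-butyl member shows a reaction energy of -12.5 kcal/mol, the ethoxycarbonyl member one of -10.7 kcal/mol: the tert-butyl member is lower in reaction energy by 1.8 kcal/mol.

The ethoxycarbonyl member's reaction energy less the tert-butyl member's equals the energy of an exchange on paper, in which the ethoxycarbonyl member's reaction runs forwards and the tert-butyl member's backwards.

Putting ωB97M-V/def2-TZVP in place of B3LYP-D3(BJ)/def2-SVP shifts the tert-butyl member's reaction energy by +2.3 kcal/mol and the ethoxycarbonyl member's by +2.9 kcal/mol: the difference goes from +1.2 kcal/mol to +1.8 kcal/mol, a change of 0.6 kcal/mol.

From 31 reactions of this class 40 pairs were formed and counted: a reaction energy shifts by 1.9 kcal/mol in the median, a difference by 0.5 kcal/mol (sizes only); eight in ten differences change by 1.1 kcal/mol at most; ranking is possible at B3LYP-D3(BJ)/def2-SVP for 22 pairs: at ωB97M-V/def2-TZVP the ranking comes out the same in 18, opposite in none, too close to call in 4; this pair is part of that count.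

Looking ahead to the next pair of this class, the difference at B3LYP-D3(BJ)/def2-SVP is kept as the estimate at ωB97M-V/def2-TZVP, with 1.1 kcal/mol either way covering eight cases out of ten; the lower member stays the lower in 18 of 22 pairs that can be ranked; single reaction energies are shifted at least twice as much, 1.9 kcal/mol against 0.5 kcal/mol in the median; the accuracy of either level is not what these counts test.

Carried over unchanged, this pair's difference would be off by 0.6 kcal/mol, within the 1.1 kcal/mol allowed; at B3LYP-D3(BJ)/def2-SVP as at ωB97M-V/def2-TZVP, the lower reaction energy belongs to the tert-butyl member.

How often such an estimate holds was counted on some computed cases of the class; for further cases it may hold less often.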